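`CO[C:7]1=[N:5][C@@H:9](c2ccc(C#N)cc2)[CH2:1]1`

The bonds to be made and broken all lie among C1, C7, N5 and C9 in `CO[C:7]1=[N:5][C@@H:9](c2ccc(C#N)cc2)[CH2:1]1>>CO[C:7](/[N:5]=[CH:9]/c1ccc(C#N)cc1)=[CH2:1]`.

The step drawn here, read from left to right, is a four-electron ring opening of a 1-azetine.

What does the reactant look like around these atoms? It is a four-membered ring that runs C7, N5, C9, C1 and closes back on C7. The ring holds one double bond, C7-N5, and its other three sides are single bonds.

What sits on each ring atom? C7 bears a methoxy group. N5 bears no substituent. C9 is a stereocentre and carries one hydrogen and a benzene ring, and that benzene ring has a cyano group para to C9. C1 is a methylene carbon with two hydrogens.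

Which bond is lost, and which bonds form? C1-C9 breaks, and that is the one bond lost outright. No bond forms between atoms that were apart in the reactant, as the structures are drawn.

What happens to the three remaining ring bonds? C1-C7 rises to a double bond. N5-C9 rises to a double bond. C7-N5 drops to a single bond.

What is new in the product? The ring is gone and an open chain stands in its place. C1 is now a terminal methylene group on C7, and C7 keeps its methoxy group. C9 now bears its hydrogen and the cyano-substituted benzene ring on a carbon that is no longer a stereocentre.

How high is the barrier to this step?

The geometries come from B3LYP-D3(BJ)/def2-SVP; the barriers, electronic energies in the gas phase, count from the reactant at its lowest located minimum. This step's barrier is 29.2 kcal/mol at B3LYP/def2-SVP and 29.3 kcal/mol at B3LYP-D3(BJ)/def2-SVP: it moves by +0.1 kcal/mol. Of its class 328 steps are computed alike: for them that move has a median of -0.3 kcal/mol, and eight of ten lie between -1.3 kcal/mol and +0.3 kcal/mol: this step lies inside that span. A small median move, -0.3 kcal/mol: on a next step of this class computed alike allow for 1.0 kcal/mol around the barrier at B3LYP/def2-SVP with the median added: so near the sum came to the barrier at B3LYP-D3(BJ)/def2-SVP in eight of ten or more of these steps. For this step the sum is 28.9 kcal/mol and the barrier at B3LYP-D3(BJ)/def2-SVP 29.3 kcal/mol: 0.4 kcal/mol apart, within the allowance.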